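For the step `C=[CH:3][C:9](=C)C.C[NH:1]C>>C=[C:9](C)[N:1](C)C.C=[CH2:3]`, what is the barrier, where does it stand among the steps of its class, and what allowance carries over to a next step? H1-C3 and N1-C9 must form; N1-H1 and C9-C3 must break. The steps classed with this one are steps that start from two molecules, taken from a public data set and computed anew; they share one pattern of bonds with it: a carbon-hydrogen bond forms, a carbon-nitrogen bond forms, a carbon-carbon bond breaks and a hydrogen-nitrogen bond breaks. In the steps of one class the same bonds change and the same ones share an atom; the members have at most 10 non-hydrogen atoms.

One reactant is isoprene. Its atom C3 is a vinyl carbon, bearing one hydrogen and a methylene end through a double bond. Its atom C9 is the neighbouring alkene carbon, bearing a methyl group and a second methylene end through a double bond, and C9-C3 is the single bond between the two alkene units. The other reactant is dimethylamine, in which N1 bears two methyl groups and H1, and no reacting atom carries a formal charge. At the saddle point N1, H1, C3 and C9 form a ring of four atoms. In the products C9 bears the dimethylamino nitrogen N1 in place of C3, in the enamine `C=[C:9](C)[N:1](C)C`. C3 bears the former H1 in place of C9, in ethene, `C=C`. N1 now bears C9 where H1 stood, and carries no hydrogen.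

On geometries from B3LYP-D3(BJ)/def2-SVP throughout: electronic energies in the gas phase, with barriers from the separated molecules. At M06-2X/def2-TZVP this step's barrier is 80.5 kcal/mol, at ωB97M-V/def2-TZVP 81.1 kcal/mol: a move by +0.6 kcal/mol. Among the 90 steps of its class computed alike the median move is +0.6 kcal/mol; between +0.1 kcal/mol and +1.1 kcal/mol lie eight of ten: this step lies inside that span. What carries over to a next step computed alike is the barrier at M06-2X/def2-TZVP plus the class's median, with an allowance of 0.5 kcal/mol, as an estimate of the barrier at ωB97M-V/def2-TZVP: of the steps counted, eight of ten or more bear that out. This step's own barriers, 80.5 kcal/mol at M06-2X/def2-TZVP and 81.1 kcal/mol at ωB97M-V/def2-TZVP, differ by 0.6 kcal/mol; the class's median added gives a sum of 81.1 kcal/mol, 0.0 kcal/mol away: within the allowance. This step belongs to the 90 steps counted.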